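`C[C:2](=[O:10])[CH:6]=[C:9]=[O:3].FC(F)(F)[C:4]#[CH:7]>>C[c:2]1[o:10][c:4](C(F)(F)F)[cH:7][c:9](=[O:3])[cH:6]1`

`Cl[C:2]([CH:6]=[C:9]=[O:3])=[O:10].FC(F)(F)[C:4]#[CH:7]>>FC(F)(F)[c:4]1[o:10][c:2](Cl)[cH:6][c:9](=[O:3])[cH:7]1`

The pair shown is made of two reactions of a single class: each time, from left to right as drawn, a [4+2] cycloaddition of an alpha-oxoketene with an alkyne to a 4H-pyran-4-one.

The methyl member carries a methyl group on C2 and the chloro member a chlorine atom there: this is the single change between the two drawings. The left-hand side of each reaction holds two molecules. One is the alpha-oxoketene, with O10 double-bonded to C2, and C6 joining C2 to the ketene carbon C9, which bears O3. The other is the alkyne, with a trifluoromethyl group on C4 and a hydrogen on C7. The right-hand side holds one molecule with a six-membered ring. In ring order, its atoms are O10, C2, C6, C9, C7 and C4. In both members, O10-C4 forms and C9-C7 forms, and these two new bonds close the ring. No bond is gone outright. O10-C2 drops to a single bond, C6-C9 drops to a single bond, and C2-C6 rises to a double bond. C4-C7 is a triple bond on the left and a double bond on the right. On both sides, the changed group sits directly on C2, an atom whose bonds change. C2 is next to O10, which is one end of the new bond O10-C4.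

The structures of reactants and products were optimised once, in the gas phase, and both media use them; neither the kind of energy nor the level changes: each number is an electronic reaction energy at B3LYP-D3(BJ)/def2-SVP; two reaction energies within 1.0 kcal/mol of each other are too close to call; otherwise the more negative one is named as the lower; a reaction energy is, for both members, the difference between the separate, relaxed molecules of the two sides, left-hand side subtracted from right-hand side.

In the gas phase the methyl member shows a reaction energy of -66.6 kcal/mol, the chloro member one of -52.6 kcal/mol, so that the methyl member lies 14.0 kcal/mol lower.

In a conductor-like polarizable continuum model of toluene, -65.9 kcal/mol is computed as the reaction energy of the methyl member, -51.8 kcal/mol as that of the chloro member: a difference of 14.1 kcal/mol, and the methyl member lies lower.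

The difference, the chloro member's reaction energy less the methyl member's, is itself a reaction energy: that of a formal exchange, the chloro member's reaction run forwards and the methyl member's run backwards.

From the gas phase to the conductor-like model of toluene, +0.7 kcal/mol is the shift of the methyl member's reaction energy and +0.8 kcal/mol that of the chloro member's; the difference was +14.0 kcal/mol and becomes +14.1 kcal/mol: a change of 0.1 kcal/mol.

The count for this class covers 335 pairs built from 231 reactions: the median shift of a reaction energy is 0.6 kcal/mol in size, the median change of a difference 0.2 kcal/mol; eight in ten differences change by 0.5 kcal/mol or less; ranking is possible in the gas phase for 218 pairs: in the conductor-like model of toluene the ranking comes out the same in 208, opposite in none, too close to call in 10; the pairs counted for the class include this pair.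

Given a further pair from this class, the difference in the gas phase is kept as the estimate in the conductor-like model of toluene, with 0.5 kcal/mol either way covering eight cases out of ten; of the 218 ranked pairs the ranking survives in 208; a difference changes by 0.2 kcal/mol in the median, a reaction energy on its own shifts by 0.6 kcal/mol: at least twice as much; the counts compare one setting with the other and give no verdict on the continuum model.

In this pair the difference changes by 0.1 kcal/mol, within the rule's 0.5 kcal/mol; and the methyl member keeps the lower reaction energy from the gas phase to the conductor-like model of toluene.

How often such an estimate holds was counted on some computed cases of the class; for further cases it may hold less often.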